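On and next to the reacting atoms of `COC(=O)Oc1cccc([C:9]#[N+:3][S-:6])c1.[CH:1]#[CH:7]>>COC(=O)Oc1cccc(-[c:9]2[n:3][s:6][cH:7][cH:1]2)c1`, the drawing shows a benzene ring, two formal charges and two hydrogens. As drawn, from left to right, this step is a 1,3-dipolar cycloaddition of a nitrile sulfide to an alkyne.

The nitrile sulfide holds a chain of three atoms: C9, N3 and S6. C9 is joined to N3 by a triple bond and bears the benzene ring as its one further substituent. N3, the middle atom, carries the formal positive charge and has no substituent beyond its two neighbours in the chain. S6 stands at the end of the chain with the formal negative charge, bonded to N3 alone. The benzene ring carries a second group, a methyl carbonate attached through oxygen, and one ring carbon lies between the position that holds C9 and the position that holds this oxygen. The carbonate carbon bears a double-bonded oxygen and two single-bonded oxygens, one of them capped by the methyl group. None of these atoms carries a label, and the group appears unchanged on the right of the arrow.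

The alkyne is acetylene: C1 and C7 are joined by a triple bond, and each bears one hydrogen. Its two ends are identical as drawn, and the labels alone tell them apart.

Two bonds form in this step. C9-C1 forms between the carbon end of the chain and one alkyne carbon, and S6-C7 forms between the sulfur end and the other. C9-N3 and C1-C7, each drawn as a triple bond on the left, are ring bonds on the right.

The product holds a new five-membered ring of three carbons, a nitrogen and a sulfur, and it is drawn free of formal charges. In this ring, C9 bears the benzene ring, C1 and C7 bear one hydrogen each, and S6 has N3 and C7 as its two neighbours.

Counted from the separated molecules; in this class two molecules meet at the saddle point; all at B3LYP-D3(BJ)/def2-SVP, geometries and harmonic frequencies too, as ideal gases at 298.15 K and 1 atm each. A Gibbs free energy of activation adds to the electronic barrier the changes in zero-point energy, thermal enthalpy and, times minus the temperature, entropy. In electronic energy 5.3 kcal/mol, in free energy 16.4 kcal/mol: this reaction's correction comes to +11.1 kcal/mol. Two molecules become one unit at the saddle point, so free motion turns into vibration: the entropy term alone comes to +11.0 kcal/mol. Over 337 counted reactions of the class: a median of +12.0 kcal/mol, +10.6 kcal/mol to +13.8 kcal/mol for four in five; here it lies inside that range. Adding 12.0 kcal/mol to the electronic barrier of each of these reactions gave the one in free energy to within 1.8 kcal/mol in at least four cases in five: the margin to keep. Here: 5.3 kcal/mol plus 12.0 kcal/mol makes 17.3 kcal/mol, against 16.4 kcal/mol computed: 0.9 kcal/mol apart, inside the margin.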